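`[CH2:6]=[N+:4]=[N-:3].FC(F)[C:7]#[CH:9]>>FC(F)[C:7]1=[CH:9][CH2:6][N:4]=[N:3]1`

`O=S(=O)(c1ccccc1)[CH:6]=[N+:4]=[N-:3].FC(F)[C:7]#[CH:9]>>O=S(=O)(c1ccccc1)[C@H:6]1[N:4]=[N:3][C:7](C(F)F)=[CH:9]1`

Read from left to right, both reactions drawn here are of one class: each is a 1,3-dipolar cycloaddition of a diazo compound to an alkyne.

The alkyne stays the same in both reactions: a terminal alkyne whose C7 carries a difluoromethyl group and whose C9 carries a hydrogen. The diazo core stays the same as well, a chain of C6, N4 and N3, drawn with double bonds along it, a positive formal charge on N4 and a negative one on N3. In the hydrogen member the diazo compound is the parent one, with two hydrogens on C6. In the phenylsulfonyl member one of those hydrogens is replaced by a phenylsulfonyl group: a sulfur with two oxygens and a benzene ring, bonded straight to C6. That is the one change between the two reactions, and it sits on an atom that takes part in a new bond.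

In both members two new bonds form, C6-C9 and N3-C7, so the ends of the diazo chain attach to the two alkyne carbons. C6-N4 drops to a single bond, and the C7-C9 triple bond becomes a double bond. No atom leaves, and the drawn products carry no formal charges. Each product is a five-membered ring of three carbons and two neighbouring nitrogens. The difluoromethyl group stays on C7, which is bonded to N3 in the ring. C6 is the ring carbon with no double bond: it holds two hydrogens in the product of the hydrogen member, and one hydrogen and the phenylsulfonyl group in the product of the phenylsulfonyl member, drawn as one mirror form.

A barrier means, for both members, the height above the separated molecules; the barriers are told in electronic energy, in the gas phase; one set of geometries, from B3LYP-D3(BJ)/def2-SVP, serves both levels; which barrier is the lower is said only for gaps over 1.0 kcal/mol. At B3LYP-D3(BJ)/def2-SVP, the hydrogen member has a barrier of 9.6 kcal/mol and the phenylsulfonyl member one of 7.9 kcal/mol; the gap is 1.7 kcal/mol, and the lower barrier is the phenylsulfonyl member's. The barriers at ωB97M-V/def2-TZVP are 12.8 kcal/mol for the hydrogen member and 14.3 kcal/mol for the phenylsulfonyl member: the hydrogen member has the lower one, by 1.5 kcal/mol. Going from B3LYP-D3(BJ)/def2-SVP to ωB97M-V/def2-TZVP, the barrier of the hydrogen member moves by +3.2 kcal/mol, that of the phenylsulfonyl member by +6.4 kcal/mol; with its sign, as the phenylsulfonyl member's barrier less the hydrogen member's, the gap reads -1.7 kcal/mol and then +1.5 kcal/mol: a move of 3.2 kcal/mol. With 327 pairs of 313 reactions of this class counted, a barrier's move has a median size of 3.5 kcal/mol, a gap's move one of 0.4 kcal/mol, and eight of ten gaps move by no more than 1.1 kcal/mol; counted over the 226 pairs whose gap is called at B3LYP-D3(BJ)/def2-SVP: the same order at ωB97M-V/def2-TZVP in 209, the other order in 4, too close to call in 13; this pair is among those counted. With a further pair of the class in view, the estimate of the gap at ωB97M-V/def2-TZVP is the gap at B3LYP-D3(BJ)/def2-SVP, to within 1.1 kcal/mol in eight cases of ten; a barrier by itself moves by 3.5 kcal/mol in the median, at least twice as far as a gap (0.4 kcal/mol); how true either level is lies outside these numbers. This pair's gap moves by 3.2 kcal/mol, beyond the 1.1 kcal/mol that eight of ten keep; the pair's order turns: the phenylsulfonyl member has the lower barrier at B3LYP-D3(BJ)/def2-SVP, the hydrogen member at ωB97M-V/def2-TZVP.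

How often such an estimate holds was counted on some computed cases of the class; for further cases it may hold less often.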